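Start at the ethyl end of the first drawing: `CCNC([c:5]1n[o:9][c:3](-[c:11]2[c:1]([OH:4])cc(O)c(C(C)C)[cH:6]2)[c:8]1[NH:12][C:7](=O)c1cc(C(C)=O)on1)=[O:13]`. The ethyl group sits on an amide nitrogen, and the carbonyl of that amide, with O13, is bonded to C5 of an isoxazole ring. Going round this five-membered ring, we pass the ring nitrogen and O9 to reach C3, with C8 beside it. C8 carries N12, an amide nitrogen with H12, and its carbonyl carbon C7 leads out to a second isoxazole bearing an acetyl group. C3 is bonded to C11 of a benzene ring with two hydroxy groups and an isopropyl group, and C3-C11 is the bond that turns.

Now take the second drawing from its nitro end: `O=C(c1ccc([N+](=O)[O-])o1)N1CCN(c2ncnc3c2c[c:19]([Cl:22])[c:15](-[c:23]2[c:14]([F:16])ccc[c:20]2[OH:18])[cH:17]3)CC1`. The nitro group sits on a furan ring, whose carbonyl leads into a piperazine ring and on to a quinazoline. On the benzene half of the quinazoline stands C15, bonded to C23 of a second benzene ring, and C23-C15 is the bond that turns here.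

Each shows the passage of two joined aromatic rings through one plane. Compound P joins a five-membered ring to a six-membered one, while both rings in compound Q are six-membered. Of the four atoms beside the axis of compound P, C1 bears a hydroxy group, C6 bears a hydrogen, C8 bears a nitrogen substituent and O9 is bare. Of the four atoms beside the axis of compound Q, C20 bears a hydroxy group, C14 bears a fluorine, C19 bears a chlorine and C17 bears a hydrogen. More than the nearest groups differs between them.

All of this is for the gas phase, in electronic energy, with barriers taken from the minimum where the turn starts. In place of DFT stands OrbMol v2, a neural network potential whose teacher was ωB97M-V/def2-TZVPD; each barrier comes from one starting conformer only. One saddle point was located for each; other ways were not computed.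

Back to the first drawing. In the flat form of compound P C8 lines up with C6, and O9 with C1. At the transition state the twist about C3-C11 of compound P comes to 9°; it is about 40° in the first minimum and about 45° in the second minimum. At the transition state the dihedral angle C8-C3-C11-C1 of compound P comes to -169°. At the transition state C7···H6 of compound P is down to 2.39 Å, and O9···O4 of compound P closes to 2.59 Å at the transition state. In the first minimum the angle C3-C11-C1 of compound P is 123°, at the transition state 124°, in the second minimum 122°. The group joined through C8-N12 of compound P turns along with it, and the distance H12···O13 of compound P moves from 2.2 Å through 2.4 Å at the transition state to 2.8 Å. The whole passage costs a barrier of 2.8 kcal/mol for compound P. The two minima of compound P lie 0.9 kcal/mol apart, too little to call one the lower.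

Over to the second drawing. In the flat form of compound Q C20 lines up with C17, and C14 with C19. The twist of one ring against the other of compound Q moves from about 70° through 9° at the transition state to about 70°. The dihedral angle C20-C23-C15-C19 of compound Q is -170° at the transition state. At the transition state O18···H17 of compound Q is down to 1.92 Å, and F16···Cl22 of compound Q closes to 2.58 Å at the transition state. At the transition state C23-C15 of compound Q comes to 1.52 Å; it is 1.49 Å in the first minimum and 1.49 Å in the second minimum. The angle C20-C23-C15 of compound Q keeps the value 122° from start to end. The passage here takes a climb of 26.3 kcal/mol to the saddle point for compound Q. 0.3 kcal/mol parts the two ends of compound Q, which count as level.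

Compound P passes over a barrier 23.5 kcal/mol lower than that of compound Q.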